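`[CH:2]#[N+:8][NH-:9].CC(C)O[CH:7]=[CH2:4]`

An isopropoxy group sits on C7 of the alkene `[CH2:4]=[CH:7]OC(C)C`, whose other carbon, C4, is a methylene end; in the nitrile imine `[CH:2]#[N+:8][NH-:9]`, C2 carries one hydrogen, the terminal nitrogen N9 carries one hydrogen and the formal negative charge, and the central nitrogen N8 carries the formal positive charge. The step as drawn is `[CH:2]#[N+:8][NH-:9].CC(C)O[CH:7]=[CH2:4]>>CC(C)O[C@H:7]1[CH:2]=[N:8][NH:9][CH2:4]1`. As drawn, from left to right, this step is a 1,3-dipolar cycloaddition of a nitrile imine to an alkene. The product side holds a single molecule, `CC(C)O[C@H:7]1[CH:2]=[N:8][NH:9][CH2:4]1`, with a five-membered ring of C7, C2, N8, N9 and C4. Two bonds are new in it: C2-C7 joins the carbon of the nitrile imine to the oxygen-bearing carbon of the alkene, and N9-C4 joins the terminal nitrogen to the methylene end. C7-C4 drops to a single bond, and C2-N8, drawn triple on the reactant side, is drawn double on the product side. No bond breaks as drawn. The product as drawn has no formal charge on N8 or N9. C7, with its isopropoxy group, is a stereocentre in the drawn product. The class is one in which two molecules become one; geometries, harmonic frequencies and energies are all computed at B3LYP-D3(BJ)/def2-SVP in the gas phase; the two reaction energies told here are taken between the separate, relaxed molecules of the two sides, as the product side's energy less the reactant side's. The electronic reaction energy of this step, -56.7 kcal/mol, becomes -50.9 kcal/mol with zero-point energy: the correction amounts to +5.8 kcal/mol. Joining two molecules into one turns part of their free motion into vibrations; each vibration holds zero-point energy even at absolute zero, and the product side carries more of that energy. Over 22,029 computed steps of every class in which two molecules become one (up to 28 non-hydrogen atoms), the corrections centre on a median of +4.5 kcal/mol, with four in five between +3.4 kcal/mol and +5.6 kcal/mol; a step of an unknown class can go by this: add 4.5 kcal/mol to its electronic reaction energy, give or take 1.1 kcal/mol. That margin comes from the classes counted, most of them cycloadditions, and holds less often outside them. In this one class 324 steps are counted: median correction +5.7 kcal/mol, four fifths of them between +4.5 kcal/mol and +6.3 kcal/mol; the step told here stands inside that range. The reaction energy with zero-point energy of a further step of this class is estimated by its electronic reaction energy plus 5.7 kcal/mol, the margin being 1.2 kcal/mol, that range's farthest reach from its median; a margin here is on the correction alone, not on the reaction energy's own accuracy. Worked on this step, the rule by the count of molecules gives -52.2 kcal/mol; computed: -50.9 kcal/mol; 1.3 kcal/mol apart, outside the count's margin of 1.1 kcal/mol. With the class known, -56.7 kcal/mol plus 5.7 kcal/mol comes to -51.0 kcal/mol, which leaves 0.1 kcal/mol to the computed -50.9 kcal/mol, inside the class's margin of 1.2 kcal/mol; on this step the class's rule is the closer of the two.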